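Let us start at the reactant end, where you have two separate molecules and nothing has yet happened between them. One is `C=C[C:2]#[N+:1][O-:9]`. Read it off as drawn: a vinyl group sits on C2, C2 is triply bonded to N1, N1 carries the formal positive charge and O9 the formal negative one. The other is `COC[CH:6]=[CH2:4]`, an alkene whose C6 bears the methoxymethyl group, while C4 is the methylene end. The product is `C=C[C:2]1=[N:1][O:9][CH2:4][C@@H:6]1COC`.

What has to happen to get there? Compare the drawings. C2-C6 forms and O9-C4 forms. These are the two new bonds, and they close a ring of five atoms: C2, N1, O9, C4 and C6. Within that ring C2-N1 drops to a double bond and C6-C4 drops to a single bond. The vinyl group on C2 and the ether chain on C6 are drawn the same on both sides.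

That leaves you with questions the drawings do not settle. How does the path run from one end to the other? Where on it does the transition state lie? How high is it? And where do the two new bonds stand at each place you stop?

Two conventions are needed for that. On terms, by bond order is meant the Wiberg bond order in the IAO basis, by charge the IAO charge. On energies, barriers are counted from the complex of the two partners; unless something else is named they are given in electronic energy, in the gas phase, at B3LYP-D3(BJ)/def2-SVP.

Now walk along the path. As to its course, the path runs in one stage. Stop on the climb and look at the two gaps, C2 to C6 and O9 to C4: at 26% of the stretch of the path in which the bonds change the electronic energy at B3LYP-D3(BJ)/def2-SVP in the gas phase is 16.4 kcal/mol above the complex of the two partners, with C2-C6 at 2.33 Å (bond order 0.19), O9-C4 at 2.37 Å (0.16).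

Where is the top? In the calculation, the transition state comes at 36% of the stretch of the path in which the bonds change, and judged by how far the bond changes have come, the transition state is early. How high is it? The saddle point stands for a 17.4 kcal/mol barrier in electronic energy above the complex of the two partners at B3LYP-D3(BJ)/def2-SVP in the gas phase. A second functional on the same geometry yields a 20.2 kcal/mol barrier in electronic energy above the complex of the two partners at ωB97M-V/def2-TZVP//B3LYP-D3(BJ)/def2-SVP in the gas phase.

What about each new bond taken on its own? For the carbon-carbon contact, C2-C6 is half changed at 49% of the stretch of the path in which the bonds change. For the oxygen-carbon contact, O9-C4 is half changed at 56% of that stretch.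

Finally, go to the product end of the stretch. Look once again at the same two distances, at their bond orders, and at where the energy stands relative to the complex you started from: at 96% of the stretch of the path in which the bonds change the electronic energy at B3LYP-D3(BJ)/def2-SVP in the gas phase is 23.4 kcal/mol below the complex of the two partners, with C2-C6 at 1.60 Å (bond order 0.93), O9-C4 at 1.63 Å (0.84).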